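What can be known before any calculation? The ring `O=c1o[cH:4][c:2](C(F)(F)F)[cH:6][cH:3]1` carries a trifluoromethyl group on C2, which lies between C4 and C6. C3 stands next to the lactone carbonyl carbon, and C4 next to the ring oxygen. The alkyne `c1ccc([C:7]#[CH:8])nc1` carries a 2-pyridyl ring on C7 and a hydrogen on C8. The reaction as drawn is `O=c1o[cH:4][c:2](C(F)(F)F)[cH:6][cH:3]1.c1ccc([C:7]#[CH:8])nc1>>O=C1O[C@H:4]2[C:2](C(F)(F)F)=[CH:6][C@@H:3]1[C:7](c1ccccn1)=[CH:8]2`, in which C3-C7 forms and C4-C8 forms. The second member puts a tert-butyl group on C7 in place of the 2-pyridyl ring, and nothing else differs. The one change therefore sits directly on an atom that gains a bond.

What should that change do? From the structures alone, one would expect the 2-pyridyl ring on C7 to spread a developing charge through conjugation and to lower the transition state. The forecaster reasoned that the tert-butyl group would offer only weak inductive donation and no conjugation. It reasoned that the quaternary carbon on C7 would push against the carbonyl oxygen near C3. The forecaster expected the 2-pyridyl member to have the lower barrier and put a figure on the gap.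

The level is ωB97M-V/def2-TZVP//B3LYP-D3(BJ)/def2-SVP in the gas phase and the energies are given in electronic energy, unless something else is named; a barrier is counted from the separated molecules. The blind forecast that the 2-pyridyl member would have the lower barrier holds: the barrier in electronic energy above the separated molecules at ωB97M-V/def2-TZVP//B3LYP-D3(BJ)/def2-SVP in the gas phase for the 2-pyridyl member, 21.0 kcal/mol, is lower than that for the tert-butyl member, 22.2 kcal/mol. How large is the difference? The barrier in electronic energy above the separated molecules at ωB97M-V/def2-TZVP//B3LYP-D3(BJ)/def2-SVP in the gas phase of the 2-pyridyl member lies 1.2 kcal/mol below that of the tert-butyl member. The blind forecast of 2.5 kcal/mol for the gap by which the 2-pyridyl member would lie below the other, both barriers taken in electronic energy above the separated molecules at ωB97M-V/def2-TZVP//B3LYP-D3(BJ)/def2-SVP in the gas phase, came out 1.3 kcal/mol too large, which counts as a hit.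

That leaves the question of what each transition state looks like. By bond order is meant the Wiberg bond order in the IAO basis, at B3LYP-D3(BJ)/def2-SVP. Take the bond that C7 itself makes: C3-C7 stands at 24% of its change in bond order at the transition state of the tert-butyl member, and C3-C7 stands at 19% of its change in bond order at the transition state of the 2-pyridyl member. And the bond at the other end of the alkyne? The share of its change in bond order that C4-C8 has made at the transition state of the 2-pyridyl member, 47%, is larger than that at the transition state of the tert-butyl member, 41%. Within each member, C4-C8 is further along than C3-C7 at the transition state of the tert-butyl member, and at the transition state of the 2-pyridyl member, C3-C7 is less advanced than C4-C8.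

What of the two bonds as a pair? The mean share of their change in bond order that the two forming bonds have made at the transition state of the tert-butyl member, 33%, and that at the transition state of the 2-pyridyl member, 33%, are about the same. How evenly do they change? The synchronicity at the transition state of the tert-butyl member, 0.73, is larger than that at the transition state of the 2-pyridyl member, 0.56. Where on the path does the saddle point stand? The transition state is early in both members. Where does the step end? The reaction energy in electronic energy between the separate, relaxed molecules of the two sides at ωB97M-V/def2-TZVP//B3LYP-D3(BJ)/def2-SVP in the gas phase for the 2-pyridyl member, -44.1 kcal/mol, is lower than that for the tert-butyl member, -41.5 kcal/mol.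

Does the order of the two barriers hang on the method? The barrier in electronic energy above the separated molecules at B3LYP-D3(BJ)/def2-SVP in the gas phase for the tert-butyl member, 17.1 kcal/mol, is higher than that for the 2-pyridyl member, 14.7 kcal/mol.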